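`c1ccc(O[C@H:3]([CH2:6][CH:1]=[CH2:5])[CH:2]=[CH2:4])cc1>>c1ccc(O/[CH:3]=[CH:2]/[CH2:4][CH2:5][CH:1]=[CH2:6])cc1`

`COc1cccc([C@H:3]([CH2:6][CH:1]=[CH2:5])[CH:2]=[CH2:4])c1>>COc1cccc(/[CH:3]=[CH:2]/[CH2:4][CH2:5][CH:1]=[CH2:6])c1`

The two reactions shown share their class: either one, taken from left to right as drawn, is a Cope rearrangement.

The phenoxy member and the 3-methoxyphenyl member share the same six labelled carbons and the same bond changes. On the left-hand side of each stands an open-chain diene: C3 carries a hydrogen, the varied group, a vinyl arm made of C2 and C4, and an allyl arm made of C6, C1 and C5. On the right-hand side stands another open-chain diene, whose chain runs C3, C2, C4, C5, C1, C6, with the varied group at the C3 end. The right-hand side has C5-C4 as a new bond, and C6-C3 is lost. C1-C6 rises to a double bond, and so does C3-C2. C5-C1 drops to a single bond, and so does C2-C4. The one group that changes is the substituent on C3. In the phenoxy member, a phenoxy group is joined to C3 through its oxygen. In the 3-methoxyphenyl member, a 3-methoxyphenyl group is joined to C3 through a ring carbon, and its methoxy group stands two ring bonds away from that carbon. On the left-hand side, this group sits on C3, an atom of the lost bond C6-C3. On the right-hand side, it sits on C3 as an end of the double bond to C2.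

Right-hand side less left-hand side, taken between the reactant and the product, each at its lowest located minimum: that is either member's reaction energy; lower means further towards the negative; at 1.0 kcal/mol or less apart, two reaction energies are too close to call; the four reaction energies are electronic energies, computed at B3LYP-D3(BJ)/def2-SVP; reactants and products keep their gas-phase structures, and the solvent model is applied to these in a single-point calculation.

In the gas phase the phenoxy member shows a reaction energy of -2.4 kcal/mol, the 3-methoxyphenyl member one of -5.5 kcal/mol; the difference comes to 3.1 kcal/mol, and the lower value belongs to the 3-methoxyphenyl member.

The phenoxy member's reaction energy in a conductor-like polarizable continuum model of acetonitrile amounts to -2.1 kcal/mol, the 3-methoxyphenyl member's to -5.5 kcal/mol, so that the 3-methoxyphenyl member lies 3.4 kcal/mol lower.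

Subtracting the phenoxy member's reaction energy from the 3-methoxyphenyl member's gives the energy of a formal exchange: the 3-methoxyphenyl member's reaction forwards, the phenoxy member's backwards.

Putting the conductor-like model of acetonitrile in place of the gas phase shifts the phenoxy member's reaction energy by +0.3 kcal/mol and the 3-methoxyphenyl member's by 0.0 kcal/mol; the difference was -3.1 kcal/mol and becomes -3.4 kcal/mol: a change of 0.3 kcal/mol.

In this class, where 234 pairs of 188 reactions are counted, a reaction energy shifts by 0.3 kcal/mol in the median, a difference by 0.3 kcal/mol (sizes only); eight in ten differences change by 0.7 kcal/mol at most; ranking is possible in the gas phase for 166 pairs: in the conductor-like model of acetonitrile the ranking comes out the same in 156, opposite in none, too close to call in 10; this pair is one of the pairs counted for the class.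

Given a further pair from this class, take the difference in the conductor-like model of acetonitrile to be its value in the gas phase: within 0.7 kcal/mol of that value eight times out of ten; the ranking is kept in 156 of 166 ranked pairs; in this class one reaction energy alone shifts no more than a difference changes: 0.3 kcal/mol against 0.3 kcal/mol in the median; the counts compare one setting with the other and give no verdict on the continuum model.

This pair: a change of 0.3 kcal/mol in the difference, within the 0.7 kcal/mol that covers eight pairs in ten; in the gas phase as in the conductor-like model of acetonitrile, the lower reaction energy belongs to the 3-methoxyphenyl member.

How often such an estimate holds was counted on some computed cases of the class; for further cases it may hold less often.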